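`Cc1cc(-c2ccccc2F)c[c:6]([N:5]=[N+:4]=[N-:2])[n:9]1`

In the reactant an azide chain of three nitrogens, N5, N4 and N2, hangs from C6, a carbon of a pyridine ring. N5 is the nitrogen attached to C6, and N2 is the terminal one, bonded to N4 alone. The drawing joins the three nitrogens by two double bonds. One ring neighbour of C6 is N9, the ring nitrogen, which bears no substituent. On the other side of N9 stands a ring carbon carrying a methyl group, and the ring carbon para to N9 carries a phenyl group with fluorine at its ortho position. The step under discussion is drawn as `Cc1cc(-c2ccccc2F)c[c:6]([N:5]=[N+:4]=[N-:2])[n:9]1>>Cc1cc(-c2ccccc2F)c[c:6]2[n:5][n:4][n:2][n:9]12`. The step drawn here, read from left to right, is an azide-tetrazole ring closure.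

As drawn, the reactant has a positive formal charge on N4 and a negative one on N2, and the product has neither. The product as drawn holds a five-membered ring fused to a six-membered ring. The bond marked as new is N9-N2, which joins the free end of the azide chain to the ring nitrogen. The new ring takes in C6, N5, N4, N2 and N9, and it shares C6 and N9 with the pyridine ring. N9 is then bonded to three atoms: C6, N2 and the methyl-bearing carbon. C6-N5 and N4-N2 both lie in the new ring. What the structures leave open is the height of the barrier and the place of the transition state, and these are matters for the calculation.

The discussion keeps to one convention. The setting, unless another is named: electronic energy, B3LYP-D3(BJ)/def2-SVP, the gas phase, with a barrier measured from the minimum at the reactant end of the path. By bond order is meant the Wiberg bond order in the IAO basis, by charge the IAO charge. The path has a single stage.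

The atoms to watch along the path are N9 and N2, the pair that forms the new bond. 25% of the way along the stretch of the path in which the bonds change, the electronic energy at B3LYP-D3(BJ)/def2-SVP in the gas phase lies 18.0 kcal/mol above the minimum at the reactant end of the path; N9-N2 measures 2.22 Å (bond order 0.23).

Where does the transition state lie? The transition state lies at 46% of the stretch of the path in which the bonds change.

How high is the barrier of this ring closure? The calculation gives a barrier that comes to 19.6 kcal/mol in electronic energy above the minimum at the reactant end of the path at B3LYP-D3(BJ)/def2-SVP in the gas phase. Beside it stands a barrier that comes to 19.4 kcal/mol in electronic energy above the minimum at the reactant end of the path at ωB97M-V/def2-TZVP//B3LYP-D3(BJ)/def2-SVP in the gas phase.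

How far has the forming bond come at the transition state? Early or late is judged here by the bond order: the forming bond has come 35% of its way at the transition state (early under 40%, late over 60%), which makes it early; the place on the way, in per cent of the stretch, is a second measure.

Attention now returns to N9-N2. 50% of the way along the stretch of the path in which the bonds change, the electronic energy at B3LYP-D3(BJ)/def2-SVP in the gas phase lies 19.4 kcal/mol above the minimum at the reactant end of the path; N9-N2 measures 1.96 Å (bond order 0.48). The point at 50% of that stretch is not the path's end: its energy stands 20.3 kcal/mol above the minimum at the product end of the path. The step as a whole comes with a reaction energy of -0.9 kcal/mol in electronic energy between the minima at the two ends of the path at B3LYP-D3(BJ)/def2-SVP in the gas phase.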